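`C[C:9](C)=[CH:7][CH:1]=[O:6].[CH2:4]=[CH2:5]`

Notes to self on this step. C9 carries two methyl groups and is double-bonded to C7, which bears one hydrogen. C7 is joined to C1, the aldehyde carbon, and O6 is the carbonyl oxygen on C1. The partner is plain ethylene, with only hydrogens on C4 and C5. The step as drawn: `C[C:9](C)=[CH:7][CH:1]=[O:6].[CH2:4]=[CH2:5]>>C[C:9]1(C)[CH:7]=[CH:1][O:6][CH2:5][CH2:4]1`.

As drawn, from left to right, this step is a hetero-Diels-Alder reaction of a heterodiene with an alkene.

Two bonds form, C9-C4 and O6-C5. C7-C1 rises to a double bond, while C9-C7, C1-O6 and C4-C5 each drop to a single bond. The product is a six-membered ring with one oxygen in it.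

The forecaster mistakenly reasoned that C9, in fact the electron-poor beta carbon of an enal, would be electron-rich, the wrong polarity for taking up electron density from ethylene. From that premise, it reasoned that neither partner would be tuned for either direction of electron flow. The carbonyl oxygen should be reluctant to give up its double bond, and the molecule should pay to reach a cisoid arrangement. The forecaster concluded that the barrier would lie above that of a simple all-carbon reaction with ethylene. For the overall energy, the forecaster expected a trade of two pi bonds for two sigma bonds. It reasoned that conjugation would be lost and an enol ether gained. The net change should be downhill but less so than in an all-carbon cycloaddition.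

The setting, unless another is named: electronic energy, ωB97M-V/def2-TZVP//B3LYP-D3(BJ)/def2-SVP, the gas phase, with a barrier measured from the separated molecules.

The calculation gives a barrier of 27.8 kcal/mol at ωB97M-V/def2-TZVP//B3LYP-D3(BJ)/def2-SVP in the gas phase, in electronic energy, above the separated molecules. The blind forecast of 30.0 kcal/mol for the barrier in electronic energy above the separated molecules at ωB97M-V/def2-TZVP//B3LYP-D3(BJ)/def2-SVP in the gas phase came out 2.2 kcal/mol too high.

Now the kinds of energy, one at a time. Zero-point energy is the vibrational energy a molecule keeps even in its lowest vibrational state. Going from electronic energy to electronic energy with zero-point energy at B3LYP-D3(BJ)/def2-SVP in the gas phase raises the barrier, counted from the separated molecules, by 2.6 kcal/mol. The zero-point count comes out as a barrier of 30.4 kcal/mol at ωB97M-V/def2-TZVP//B3LYP-D3(BJ)/def2-SVP in the gas phase, in electronic energy with zero-point energy, above the separated molecules.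

Going from electronic energy to enthalpy at B3LYP-D3(BJ)/def2-SVP in the gas phase moves the barrier, counted from the separated molecules, by 1.0 kcal/mol: the two values count as about the same. The saddle point then stands at a barrier of 28.8 kcal/mol at ωB97M-V/def2-TZVP//B3LYP-D3(BJ)/def2-SVP in the gas phase, in enthalpy, above the separated molecules.

Going from electronic energy to free energy (harmonic, 1 atm) at B3LYP-D3(BJ)/def2-SVP in the gas phase raises the barrier, counted from the separated molecules, by 14.9 kcal/mol. The harmonic treatment lands at a barrier of 42.7 kcal/mol at ωB97M-V/def2-TZVP//B3LYP-D3(BJ)/def2-SVP in the gas phase, in free energy (harmonic, 1 atm), above the separated molecules. Treating the low modes after Grimme yields a barrier of 42.6 kcal/mol at ωB97M-V/def2-TZVP//B3LYP-D3(BJ)/def2-SVP in the gas phase, in free energy (low modes after Grimme, 1 atm), above the separated molecules.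

The standard state is the last thing to vary. The harmonic modes here yield a barrier of 40.8 kcal/mol at ωB97M-V/def2-TZVP//B3LYP-D3(BJ)/def2-SVP in the gas phase, in free energy (harmonic, 1 M), above the separated molecules. The Grimme treatment here yields a barrier of 40.7 kcal/mol at ωB97M-V/def2-TZVP//B3LYP-D3(BJ)/def2-SVP in the gas phase, in free energy (low modes after Grimme, 1 M), above the separated molecules.

Now the zero of the count. The two partners can also start from a complex at the reactant end of the path. Counted from there, the path shows a barrier of 30.8 kcal/mol at ωB97M-V/def2-TZVP//B3LYP-D3(BJ)/def2-SVP in the gas phase, in electronic energy, above the complex of the two partners. The free energy from this zero comes to a barrier of 37.2 kcal/mol at ωB97M-V/def2-TZVP//B3LYP-D3(BJ)/def2-SVP in the gas phase, in free energy (harmonic, 1 M), above the complex of the two partners.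

Finally, where the step leads. The path shows a -27.0 kcal/mol reaction energy at ωB97M-V/def2-TZVP//B3LYP-D3(BJ)/def2-SVP in the gas phase, in electronic energy, between the minima at the two ends of the path. The geometry method has a -24.1 kcal/mol reaction energy at B3LYP-D3(BJ)/def2-SVP in the gas phase, in electronic energy, between the minima at the two ends of the path. The two sides give a -30.0 kcal/mol reaction energy at ωB97M-V/def2-TZVP//B3LYP-D3(BJ)/def2-SVP in the gas phase, in electronic energy, between the separate, relaxed molecules of the two sides. The blind forecast of -25.0 kcal/mol for the reaction energy in electronic energy between the separate, relaxed molecules of the two sides at ωB97M-V/def2-TZVP//B3LYP-D3(BJ)/def2-SVP in the gas phase came out 5.0 kcal/mol too high.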